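The reactant is a five-membered ring holding two oxygen atoms joined through a methylene group, with a methyl group on one ring carbon. The step turns it into a methyl-substituted three-membered cyclic ether and formaldehyde: `C[C@H:3]1C[O:1][CH2:8][O:9]1>>C[C@H:3]1C[O:1]1.[O:9]=[CH2:8]`. C3-O1 forms, while C3-O9 and O1-C8 break, and the reacting atoms make a ring of four at the transition state. As for the far side of the step, where the path ends, the product molecules lie side by side in one complex.

In e, and in the order reactant end of the path, transition state, product end, the labelled atoms bear these IAO charges, at B3LYP-D3(BJ)/def2-SVP: C3 0.09, 0.10, 0.09; O9 -0.40, -0.59, -0.38; C8 0.15, 0.17, 0.16; O1 -0.41, -0.38, -0.41. O9 is the ring oxygen bonded to the methyl-bearing carbon and to the methylene group, and it ends as the carbonyl oxygen of formaldehyde; at the transition state O9 is more negative than at the reactant end of the path, by 0.19 e, and than at the product end, by 0.21 e. Signs left aside, there is more charge on the labelled atoms at the transition state than at the reactant end of the path or at the product end.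

Bond by bond, the Wiberg order (IAO basis, at B3LYP-D3(BJ)/def2-SVP) at the reactant end of the path, the transition state, the product end: C3-O1 0.02, 0.43, 0.92; C3-O9 0.94, 0.19, 0.00; O1-C8 0.95, 0.60, 0.05; C8-O9 0.99, 1.43, 1.94. C3-O9 ties the methyl-bearing carbon to the oxygen that departs with the methylene group, and O1-C8 ties that methylene group to the oxygen that stays in the ether; of the bonds that form or break, C3-O9, which breaks, has come furthest at the transition state, 80% of its change in bond order, and O1-C8, which breaks, least, 39%. O1-C8 makes up 44% of the stretching of the three forming and breaking bonds in the transition state's imaginary mode (465i cm-1): the largest share. The Wiberg orders of an atom's own changing bonds, summed at the reactant end of the path, then at the transition state, then at the product end: O9 (C3-O9 and C8-O9): 1.93, 1.62, 1.94, with its lowest value at the transition state. Where a labelled atom with two or more changing bonds is more negative at the transition state than at either end of the path, the sum of these bonds' orders is lowest at the transition state, by 0.10 or more against both ends, in 95 of every 100 such atoms in the steps computed for this set as this one was, neither lowest nor highest by that much in 5, and highest in 0; O9 belongs to the 95 with the lowest sum at the transition state. For the opening of the ring at C3-O9 and O1-C8, the calculation gives an 84.9 kcal/mol barrier in electronic energy above the minimum at the reactant end of the path at ωB97M-V/def2-TZVP//B3LYP-D3(BJ)/def2-SVP in the gas phase.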